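Reading `C[n:6]1[n:5][n:7][c:2](-c2ccc(C3CC3)o2)[n:3]1>>C[N-:6][N+:3]#[C:2]c1ccc(C2CC2)o1.[N:5]#[N:7]` as drawn, the methyl group sits on N6 and a furan ring sits on C2. The furan is attached through the carbon next to its oxygen, and the other carbon next to that oxygen carries a cyclopropyl group. N3, N5 and N7 bear no substituent, and N3 stands between the two substituted atoms. The starting material is a neutral molecule built on a five-membered ring of four nitrogens and one carbon. Going round that ring, N6 is bonded to N5 and N3, N5 to N7, N7 to C2, and C2 to N3. In this step C2-N7 breaks and N6-N5 breaks, which opens the ring at two places and lets N5 and N7 leave as dinitrogen, the smaller of the two products, with N5-N7 drawn as a triple bond. In the other product, what remains of that ring is an open chain. In it, C2-N3 is drawn as a triple bond, N3 carries a formal positive charge, and N6 carries a formal negative charge.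

For this reaction's class there is a card (a summary in numbers, counted over reactions of one class), made from 48 reactions that we computed ourselves; as drawn, each is a loss of dinitrogen from a 2-substituted tetrazole to a nitrile imine; all of them start from a 2-methyltetrazole whose position 5 bears a furan-2-yl ring with a group at its own position 5. A barrier counts from the minimum at the reactant end of the path; all energies are electronic, at ωB97M-V/def2-TZVP//B3LYP-D3(BJ)/def2-SVP in the gas phase. The card's barriers have a median of 51.4 kcal/mol; eight of ten lie between 50.6 kcal/mol and 52.1 kcal/mol. The card's test on itself: each member is left out in turn and given the median of the others; the mean absolute error is 0.5 kcal/mol, and 100% of the estimates lie within two kcal/mol. The estimate for this reaction is 51.4 kcal/mol: the median of the members beside it. This reaction's calculated barrier is 50.7 kcal/mol. Among the card's barriers this one lies at the lower edge of the span that holds eight of ten, within 0.1 kcal/mol of that end. The estimate came out 0.7 kcal/mol too high, a miss larger than the card's mean error of 0.5 kcal/mol. At the saddle point, for C2-N7 eight of ten of the card's reactions have 1.80 Å to 1.81 Å, the card estimates 1.81 Å, and the calculation gives 1.81 Å; for N6-N5 eight of ten of the card's reactions have 2.07 Å to 2.13 Å, the card estimates 2.10 Å, and the calculation gives 2.08 Å.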